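One ketene, one terminal alkyne, two possible four-membered rings. The ketene is `O=[C:6]=[C:1](Cl)Cl`, with C6 as the carbonyl carbon and C1 as the carbon that bears both chlorines. The alkyne is `CC(C)(C)C[C:9]#[CH:4]`, where C4 carries the terminal hydrogen and C9 carries the neopentyl group. Each path makes two new carbon-carbon bonds, and the paths differ in which alkyne carbon goes to which ketene carbon.

One pairing joins the substituted carbon to the carbonyl carbon, drawn as `O=[C:6]=[C:1](Cl)Cl.CC(C)(C)C[C:9]#[CH:4]>>CC(C)(C)C[C:9]1=[CH:4][C:1](Cl)(Cl)[C:6]1=O`. Here C6-C9 forms and C1-C4 forms, giving `CC(C)(C)CC1=CC(Cl)(Cl)C1=O`. The other pairing joins the unsubstituted carbon to the carbonyl carbon, drawn as `O=[C:6]=[C:1](Cl)Cl.CC(C)(C)C[C:9]#[CH:4]>>CC(C)(C)C[C:9]1=[CH:4][C:6](=O)[C:1]1(Cl)Cl`. Here C6-C4 forms and C1-C9 forms, giving `CC(C)(C)C[C:9]1=[CH:4][C:6](=O)[C:1]1(Cl)Cl`. Both products are ring ketones with a double bond in the ring, and in both C1-C6 drops to a single bond and C4-C9 drops from a triple to a double bond. The two are isomers. In the product of the substituted pairing, the ring carbon with the two chlorines is bonded to the ring carbon bearing hydrogen. In the product of the unsubstituted pairing, that same ring carbon is bonded to the ring carbon bearing the neopentyl group.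

That leaves some open questions for a chemist looking at this pair of reactants. Do the two new bonds of a path grow at the same pace, or does one run ahead of the other? How high is the barrier on each path, and how far apart are the two? By bond order is meant the Wiberg bond order in the IAO basis, by charge the IAO charge, at B3LYP-D3(BJ)/def2-SVP.

Start with the substituted pairing. Its optimised saddle point shows lengths of 2.71 Å for C1-C4 and 1.69 Å for C6-C9 at the transition state of the substituted carbon to carbonyl carbon path. Now turn to the unsubstituted pairing, where the saddle point shows lengths of 2.91 Å for C1-C9 and 1.86 Å for C6-C4 at the transition state of the unsubstituted carbon to carbonyl carbon path.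

How high are the two barriers? Energies are given in electronic energy at ωB97M-V/def2-TZVP//B3LYP-D3(BJ)/def2-SVP in the gas phase and a barrier is counted from the separated molecules, unless something else is named. Both paths set out from the same two molecules, and in the calculation going from the unsubstituted carbon to carbonyl carbon path to the substituted carbon to carbonyl carbon path raises the barrier in electronic energy above the separated molecules at ωB97M-V/def2-TZVP//B3LYP-D3(BJ)/def2-SVP in the gas phase by 7.1 kcal/mol, from 12.1 kcal/mol to 19.2 kcal/mol. With both barriers in hand, the unsubstituted carbon to carbonyl carbon path is favoured over the substituted carbon to carbonyl carbon path, of the paths computed.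

Do the two isomeric products differ in the same way? The reaction energy in electronic energy between the separate, relaxed molecules of the two sides at ωB97M-V/def2-TZVP//B3LYP-D3(BJ)/def2-SVP in the gas phase on the unsubstituted carbon to carbonyl carbon path, -55.8 kcal/mol, and that on the substituted carbon to carbonyl carbon path, -55.4 kcal/mol, are about the same.

Back to the two saddle points, one question at a time. Where do they stand along their paths? The transition state is early in both paths. On each path, how do the bond to the carbonyl carbon and the bond to the dichlorinated carbon stand against each other? C6-C9 is further along than C1-C4 at the transition state of the substituted carbon to carbonyl carbon path. On the other path, at the transition state of the unsubstituted carbon to carbonyl carbon path, C6-C4 is further along than C1-C9.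

What do the charges on the reacting carbons look like, path beside path? For the dichlorinated carbon, the charge on C1 at the transition state of the unsubstituted carbon to carbonyl carbon path, -0.22 e, is more negative than that at the transition state of the substituted carbon to carbonyl carbon path, -0.19 e. For the carbonyl carbon, the charge on C6 at the transition state of the unsubstituted carbon to carbonyl carbon path, 0.32 e, and that at the transition state of the substituted carbon to carbonyl carbon path, 0.31 e, are about the same. On the alkyne, the calculation has C9 with a charge of 0.12 e at the transition state of the unsubstituted carbon to carbonyl carbon path and C4 with a charge of -0.19 e. The same two atoms on the other path appear as C9 with a charge of 0.03 e at the transition state of the substituted carbon to carbonyl carbon path and C4 with a charge of -0.11 e.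

The calculation also carries a second pair of barriers for the reader to set beside the ones above. The barrier in electronic energy above the separated molecules at B3LYP-D3(BJ)/def2-SVP in the gas phase on the unsubstituted carbon to carbonyl carbon path, 5.8 kcal/mol, is lower than that on the substituted carbon to carbonyl carbon path, 12.5 kcal/mol.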